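Student: In `N(N1CCOCC1)C(N(c1nc(-c2ccccc2)s[c:3]1)C[CH:8]=[CH2:5])=O>>c12[c:3]([C@H:8]([CH2:5])CN2C(=O)NN2CCOCC2)sc(-c2ccccc2)n1`, what does it cost to join C3 to C8?

Tutor: Let's read the two structures side by side before we come to any energy. In the reactant, C3 is a ring carbon carrying the unpaired electron. It is bonded to the ring sulfur and to the ring carbon that bears the allyl-substituted nitrogen. That nitrogen also holds a carbonyl group, and beyond the carbonyl a second nitrogen leads on to a morpholine ring. A phenyl group sits on the ring carbon between sulfur and the ring nitrogen. The allyl group is a methylene carbon, then C8, then the terminal C5, with a double bond between C8 and C5.

The drawing shows a closure of a five-membered ring by an aryl radical on an allyl group.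

One bond forms, C8-C3, and none breaks. C5-C8 turns into a single bond, and in the product C5 is a methylene carbon carrying the unpaired electron. The new ring holds C3, C8, the allyl methylene carbon, the nitrogen and the ring carbon bearing it.

Two questions are open. How far apart are C3 and C8 at the saddle, and how much has the double bond stretched there? The calculation shows C5-C8 of length 1.32 Å at the start of the path. The computed saddle point shows C8-C3 measuring 2.43 Å at the saddle point, with C5-C8 of length 1.34 Å at the saddle point. For comparison, the product geometry has C8-C3 at 1.51 Å in the path's last minimum, alongside C5-C8 measuring 1.48 Å at the end of the path.

Now for the cost. For the energies, barriers start from the starting minimum, as gas-phase electronic energy. Both energies and geometries are those of OrbMol v2 (a neural network potential). Joining C3 to C8 comes with a barrier of 7.0 kcal/mol. And where does the step finish? The calculation assigns it a -27.6 kcal/mol reaction energy from one end of the path to the other. The path started from a single starting conformer. The potential approximates ωB97M-V in def2-TZVPD.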